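Two bonds have to be made in `C[C:4](C)=[S+:1][O-:9].c1coc([C:6]#[CH:8])n1>>C[C:4]1(C)[S:1][O:9][CH:8]=[C:6]1c1ncco1`: C4-C6 and O9-C8, and neither exists in the drawn reactants. Nothing has to be broken outright. The structures also demand a reduction in bond multiplicity: C4-S1, a double bond on the left, drops to a single bond, and C6-C8, a triple bond on the left, is a double bond on the right.

The step drawn here, read from left to right, is a 1,3-dipolar cycloaddition of a sulfine (a thiocarbonyl oxide) to an alkyne.

Read atom by atom, the sulfine `C[C:4](C)=[S+:1][O-:9]` has a carbon, C4, that carries two methyl groups and is doubly bonded to S1, and S1 in turn carries O9. The drawing puts a positive formal charge on S1 and a negative one on O9. In the alkyne `[CH:8]#[C:6]c1ncco1`, C6 bears the oxazole ring and C8 is the terminal carbon, with its hydrogen. The drawn connections pair the ends of the two molecules: C4 is joined to C6, the carbon with the ring, and O9 is joined to C8, the carbon with the hydrogen. In `C[C:4]1(C)[S:1][O:9][CH:8]=[C:6]1c1ncco1` the two methyl groups remain on C4 and the oxazole ring remains on C6. The new ring of this molecule has five members: one sulfur, one oxygen and three carbons.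

Several things stay open. How high is the barrier, and where on the path does the transition state lie? Do the two new bonds change together or one after the other? And how many stages does the path have?

The level is B3LYP-D3(BJ)/def2-SVP in the gas phase and the energies are given in electronic energy, unless something else is named; a barrier is counted from the complex of the two partners. The bond orders are of Wiberg's kind, in the IAO basis. The atom pairs to watch along the path are C4-C6 and O9-C8, each with its distance and its bond order. 24% into the stretch of the path in which the bonds change, the electronic energy at B3LYP-D3(BJ)/def2-SVP in the gas phase stands at 17.7 kcal/mol above the complex of the two partners; C4-C6 is 2.59 Å long (bond order 0.13), O9-C8 is 2.09 Å long (0.24).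

The next place to look is the saddle point itself. The transition state lies at 37% of the stretch of the path in which the bonds change. The step carries a barrier in electronic energy above the complex of the two partners at B3LYP-D3(BJ)/def2-SVP in the gas phase that comes to 19.7 kcal/mol. Beside it stands a barrier in electronic energy above the complex of the two partners at ωB97M-V/def2-TZVP//B3LYP-D3(BJ)/def2-SVP in the gas phase that comes to 27.3 kcal/mol. Judged by how far the bond changes have come, the transition state is early.

Now the timing of the two new bonds. C4-C6 is half changed at 55% of the stretch of the path in which the bonds change, and O9-C8 is half changed at 46% of that stretch.

And the number of stages? The path has a single stage.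

The remaining place to look lies on the far side of the saddle point, with the same two atom pairs in view. 98% into the stretch of the path in which the bonds change, the electronic energy at B3LYP-D3(BJ)/def2-SVP in the gas phase stands at 35.1 kcal/mol below the complex of the two partners; C4-C6 is 1.69 Å long (bond order 0.91), O9-C8 is 1.37 Å long (1.09). The point at 98% of that stretch is not the path's end: its energy stands 20.5 kcal/mol above the minimum at the product end of the path. The step has a reaction energy in electronic energy between the minima at the two ends of the path at B3LYP-D3(BJ)/def2-SVP in the gas phase that comes to -55.6 kcal/mol. Oxidised sulfur needs a larger basis than def2-SVP. On the same geometries the more reliable ωB97M-V/def2-TZVP gives this step a reaction energy of -46.8 kcal/mol.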